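I start with what is drawn. In `C1CC1[N+:8](=[CH2:2])[O-:7]` the atom N8 carries three things: the cyclopropyl ring, the methylene carbon C2 and the oxygen O7. N8 bears the positive charge and O7 bears the negative one. The two ends of this three-atom unit are C2 and O7. C2 has two hydrogens and nothing else beyond N8. In `CC(=O)OCC[C:3]#[CH:9]` the triple bond joins C3 and C9. C9 bears one hydrogen. C3 bears a two-carbon chain that ends in an acetate ester. The two alkyne carbons are therefore different: one is substituted, the other is not. C2 and O7 each need a partner, and there are exactly two ways to pair them.

I write out one pairing: `C1CC1[N+:8](=[CH2:2])[O-:7].CC(=O)OCC[C:3]#[CH:9]>>CC(=O)OCC[C:3]1=[CH:9][CH2:2][N:8](C2CC2)[O:7]1`. C2-C9 forms and O7-C3 forms. The oxygen lands on the carbon that bears the chain, and this is the substituted carbon at oxygen path. In the ring of `CC(=O)OCC[C:3]1=[CH:9][CH2:2][N:8](C2CC2)[O:7]1`, C3 holds both O7 and the chain, and C9 keeps its hydrogen and is tied to C2.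

Now the other pairing: `C1CC1[N+:8](=[CH2:2])[O-:7].CC(=O)OCC[C:3]#[CH:9]>>CC(=O)OCC[C:3]1=[CH:9][O:7][N:8](C2CC2)[CH2:2]1`. C2-C3 forms and O7-C9 forms. This is the substituted carbon at carbon path. In the ring of `CC(=O)OCC[C:3]1=[CH:9][O:7][N:8](C2CC2)[CH2:2]1`, C3 holds C2 and the chain, and C9 keeps its hydrogen and is tied to O7.

Both products hold a five-membered ring. On both paths C2-N8 drops to a single bond, and the triple bond becomes a double bond. Only the pairing differs. That leaves three open questions. How far have the new bonds come at each transition state? How high is each barrier? What separates the two transition states?

I take the substituted carbon at oxygen path now. Its reacting atoms form a ring of five atoms at the transition state. Bond orders are Wiberg bond orders in the IAO basis, at B3LYP-D3(BJ)/def2-SVP. C2-C9 has made 39% of its change in bond order at the transition state of the substituted carbon at oxygen path, and O7-C3 has made 28% of its change in bond order. For the pair, on average the two forming bonds stand at 33% of their change in bond order. I note a synchronicity of 0.83 at the transition state of the substituted carbon at oxygen path.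

Next comes the substituted carbon at carbon path, again with a ring of five reacting atoms. C2-C3 has made 38% of its change in bond order at the transition state of the substituted carbon at carbon path, and O7-C9 has made 31% of its change in bond order. For this pair, on average the two forming bonds stand at 35% of their change in bond order. I note a synchronicity of 0.90 at the transition state of the substituted carbon at carbon path.

Now the heights. Both paths begin from the same two molecules. What follows is electronic energy at ωB97M-V/def2-TZVP on geometries from B3LYP-D3(BJ)/def2-SVP in the gas phase, with each barrier counted from the separated molecules, wherever nothing else is named. I put the two barriers side by side: from the substituted carbon at carbon path to the substituted carbon at oxygen path the barrier in electronic energy above the separated molecules at ωB97M-V/def2-TZVP//B3LYP-D3(BJ)/def2-SVP in the gas phase goes down by 1.3 kcal/mol, from 13.9 kcal/mol to 12.6 kcal/mol. That gives me the verdict: the substituted carbon at oxygen path is favoured over the substituted carbon at carbon path, of the paths computed.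

What separates the transition states? I begin with their place on the path. The transition state is early in both paths. Then I set the forming bonds of the two paths beside each other. The mean share of their change in bond order that the two forming bonds have made at the transition state of the substituted carbon at carbon path, 35%, and that at the transition state of the substituted carbon at oxygen path, 33%, are about the same. How evenly do the two new bonds grow on each path? The synchronicity at the transition state of the substituted carbon at oxygen path, 0.83, is smaller than that at the transition state of the substituted carbon at carbon path, 0.90.

I turn to the two products. The reaction energy in electronic energy between the separate, relaxed molecules of the two sides at ωB97M-V/def2-TZVP//B3LYP-D3(BJ)/def2-SVP in the gas phase on the substituted carbon at carbon path, -50.4 kcal/mol, is higher than that on the substituted carbon at oxygen path, -53.2 kcal/mol.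

One check on the barriers remains. The barrier in electronic energy above the separated molecules at B3LYP-D3(BJ)/def2-SVP in the gas phase on the substituted carbon at oxygen path, 6.5 kcal/mol, is lower than that on the substituted carbon at carbon path, 8.9 kcal/mol.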